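The bonds to make and break, atom label by atom label, are all in this drawing: `[cH:1]1[cH:5][n:3][n:2][cH:8][n:11]1.C/[CH:7]=[CH:4]/CO>>C[C@H:7]1[C@@H:8]2[N:2]=[N:3][C@@H:5]([CH:1]=[N:11]2)[C@@H:4]1CO`. The step drawn here, read from left to right, is a Diels-Alder reaction of an azine with an alkene. The two new bonds are C5-C4 and C8-C7, and no pair of atoms loses its link altogether. On the left stand two molecules. One is a six-membered ring of three carbons, C1, C5 and C8, and three nitrogens, N2, N3 and N11. N2 and N3 are neighbours, N11 stands alone between C1 and C8, and each ring carbon carries one hydrogen. C5 and C8 lie across the ring from each other. The other molecule is crotyl alcohol, drawn trans, with C4-C7 as its double bond. C7 carries a methyl group and one hydrogen; C4 carries a hydroxymethyl group and one hydrogen. On the right stands one bicyclic molecule: the bridgehead carbons C5 and C8 are linked by three two-atom bridges, N3 and N2, C1 and N11, and C4 and C7. C4-C7 drops to a single bond, and C5-N3, N2-C8, C1-C5 and C8-N11 each drop to a single bond too. N3-N2 rises to a double bond, and C1-N11 rises to a double bond. C4, C5, C7 and C8 are each drawn with a defined configuration. Only the level of the energy changes: the geometries are those of B3LYP-D3(BJ)/def2-SVP; by reaction energy is meant the difference between the separate, relaxed molecules of the two sides; the comparison is of electronic energies in the gas phase. This step's reaction energy is -7.9 kcal/mol at B3LYP/def2-SVP and -17.9 kcal/mol at B3LYP-D3(BJ)/def2-SVP; the shift is -10.0 kcal/mol. Within the class, over 586 counted steps, shifts run from -12.3 kcal/mol to -8.6 kcal/mol in eight cases of ten, with a median of -10.4 kcal/mol; this step, one of those counted, lies inside that span. On a further step of the class, the estimate of the reaction energy at B3LYP-D3(BJ)/def2-SVP is the value at B3LYP/def2-SVP less 10.4 kcal/mol, give or take 1.9 kcal/mol, that span's farthest reach from its median; it is the shift's spread that the margin measures: how near either level comes to the true value is another matter. For this step the rule yields -7.9 kcal/mol less 10.4 kcal/mol, that is -18.3 kcal/mol; at B3LYP-D3(BJ)/def2-SVP the calculation gives -17.9 kcal/mol, 0.4 kcal/mol away, inside the margin.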